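Which bonds have to be made and broken in `CS[C:7](=[S:9])[O:1][C@@H:3](C(N)=O)[CH3:5]>>CS[C:7]([SH:9])=[O:1].NC(=O)[CH:3]=[CH2:5]`?

The step drawn here, read from left to right, is a Chugaev elimination.

The bonds are these: H5-S9 forms, H5-C5 breaks and C3-O1 breaks. On the left stands a single molecule, `CS[C:7](=[S:9])[O:1][C@H:3]([CH3:5])C(N)=O`. C5 is a methyl carbon and holds H5. C3 is a stereocentre and carries a primary amide group. O1 links C3 to C7, and C7 carries the thione sulfur S9 and a methylthio group. On the right stand two molecules. One is `CS[C:7](=[O:1])[SH:9]`, in which S9 holds the former H5 and O1 is a carbonyl oxygen on C7. The other is acrylamide, `[CH2:5]=[CH:3]C(N)=O`, with C3 and C5 as its two alkene carbons. C5-C3 rises to a double bond. O1-C7 rises to a double bond, and C7-S9 drops to a single bond. The stereocentre at C3 is gone on the product side. The six reacting atoms H5, C5, C3, O1, C7 and S9 form a ring at the transition state. That transition state is s-cis: the oxygen of the non-reacting carbonyl group on C3 lies on the same side of its bond to C3 as the forming double bond C5-C3.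

Both reaction energies are differences between the separate, relaxed molecules of the two sides, product side less reactant side; in this class one molecule becomes two; a single level serves throughout, B3LYP-D3(BJ)/def2-SVP in the gas phase, for geometries and harmonic frequencies too; free energies are for ideal gases at 298.15 K, each species at 1 atm. The correction of this step is -18.0 kcal/mol: its reaction energy is 17.0 kcal/mol in electronic energy and -1.0 kcal/mol in free energy. -14.0 kcal/mol is the entropy term by itself: splitting one molecule into two trades vibration for translation and rotation; the rest of the correction, -4.0 kcal/mol, is zero-point energy and thermal enthalpy. Over 8,144 computed steps of every class in which one molecule becomes two (up to 24 non-hydrogen atoms), the corrections have their median at -15.1 kcal/mol; -17.1 kcal/mol to -13.3 kcal/mol holds four in five; a step of an unknown class can go by this: take 15.1 kcal/mol off its electronic reaction energy, give or take 2.0 kcal/mol. The margin is too narrow for some kinds of splitting, though, which take off about 18 kcal/mol. Narrowed to this class (152 counted steps) the median correction is -18.1 kcal/mol and four in five fall between -19.3 kcal/mol and -17.2 kcal/mol; the step told here stands inside that range. With the class known, take 18.1 kcal/mol off a further step's electronic reaction energy to get the one in free energy, with a margin of 1.2 kcal/mol, as far as that range reaches from the median; the two margins come from how far the corrections scatter; the error of the level itself is in neither. The coarser rule, worked on this step, gives 1.9 kcal/mol where the calculation has -1.0 kcal/mol: 2.9 kcal/mol apart, outside the coarser rule's margin of 2.0 kcal/mol. The class's rule, worked likewise: 17.0 kcal/mol less 18.1 kcal/mol gives -1.1 kcal/mol, 0.1 kcal/mol from the computed -1.0 kcal/mol, inside the class's margin of 1.2 kcal/mol; the nearer estimate is the class's.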